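As drawn, the diene `[CH2:6]=[CH:9]/[CH:5]=[CH:2]/C(F)(F)F` carries a trifluoromethyl group on C2, one of its two terminal carbons, while the other terminus, C6, is an unsubstituted methylene end. In the partner `O=C/[CH:1]=[CH:8]/Cl` the aldehyde group sits on C1 and the chlorine on C8. The bonds C2-C1 and C6-C8 form, so a six-membered carbocycle closes. In the product `O=C[C@H]1[C@H](Cl)CC=C[C@@H]1C(F)(F)F` the trifluoromethyl and aldehyde groups stand on neighbouring ring carbons, and the chlorine stands next to the aldehyde-bearing carbon on the other side.

The forecaster reasoned that the trifluoromethyl group makes the diene a poorer donor than an unsubstituted one. It thought that the aldehyde's help would be partly offset by the chlorine and by an imperfect pairing of polarities. The forecaster argued that the exo arrangement would forgo a stabilising contact, so the barrier was expected to lie above that of the parent pair. For the reaction energy the forecaster assumed that the trade of pi bonds for sigma bonds would release much energy, but that the three adjacent substituents would trim the gain.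

A convention is needed at this point: barriers are counted from the separated molecules; unless something else is named they are given in electronic energy, in the gas phase, at ωB97M-V/def2-TZVP//B3LYP-D3(BJ)/def2-SVP. In that convention the saddle point, whose reacting atoms form a ring of six atoms, corresponds to a barrier of 19.2 kcal/mol in electronic energy above the separated molecules at ωB97M-V/def2-TZVP//B3LYP-D3(BJ)/def2-SVP in the gas phase. On the height of the barrier, the blind forecast of 25.0 kcal/mol for the barrier in electronic energy above the separated molecules at ωB97M-V/def2-TZVP//B3LYP-D3(BJ)/def2-SVP in the gas phase was 5.8 kcal/mol too high. The blind forecast of -33.0 kcal/mol for the reaction energy in electronic energy between the separate, relaxed molecules of the two sides at ωB97M-V/def2-TZVP//B3LYP-D3(BJ)/def2-SVP in the gas phase was 13.9 kcal/mol too high.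

The same saddle point can be quoted in other kinds of energy. With zero-point energy included, the calculation has a barrier of 21.1 kcal/mol in electronic energy with zero-point energy above the separated molecules at ωB97M-V/def2-TZVP//B3LYP-D3(BJ)/def2-SVP in the gas phase. The enthalpy version is a barrier of 20.2 kcal/mol in enthalpy above the separated molecules at ωB97M-V/def2-TZVP//B3LYP-D3(BJ)/def2-SVP in the gas phase. The step to free energy leads to a barrier of 34.4 kcal/mol in free energy (harmonic, 1 atm) above the separated molecules at ωB97M-V/def2-TZVP//B3LYP-D3(BJ)/def2-SVP in the gas phase. In the treatment of low modes after Grimme, the entropy of each vibration is interpolated between that of a harmonic oscillator and that of a free rotor, leaning toward the rotor as the vibration softens, while zero-point energy and enthalpy remain harmonic. Applied to this case, it yields a barrier of 35.2 kcal/mol in free energy (low modes after Grimme, 1 atm) above the separated molecules at ωB97M-V/def2-TZVP//B3LYP-D3(BJ)/def2-SVP in the gas phase. Changing the standard state as well, one obtains a barrier of 33.4 kcal/mol in free energy (low modes after Grimme, 1 M) above the separated molecules at ωB97M-V/def2-TZVP//B3LYP-D3(BJ)/def2-SVP in the gas phase.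

There remains the starting point of the count. Referred to the complex that the diene and its partner form, the computed value is a barrier of 21.8 kcal/mol in electronic energy above the complex of the two partners at ωB97M-V/def2-TZVP//B3LYP-D3(BJ)/def2-SVP in the gas phase. From that same zero, the free-energy figure is a barrier of 25.7 kcal/mol in free energy (harmonic, 1 atm) above the complex of the two partners at ωB97M-V/def2-TZVP//B3LYP-D3(BJ)/def2-SVP in the gas phase. At the level of the geometry optimisation, counted from the complex of the two partners the barrier in electronic energy at B3LYP-D3(BJ)/def2-SVP in the gas phase is 5.5 kcal/mol higher than counted from the separated molecules. The depth of the complex is no sharp number here: in a double-zeta basis close partners borrow each other's basis functions, and that lowers both the complex and the transition state by a few kcal/mol against the separated molecules. The path computed for this step runs through the exo saddle point.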